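Let us start with what is drawn. The reactant is `CC(C)(C)CN=C=N`, and with labels it reads `C[C:3](C)([CH3:8])[CH2:9][N:1]=[C:2]=N`. C3 is a quaternary carbon that carries three methyl groups and the methylene C9. One of those methyl carbons is C8, and H8 is one of its hydrogens. C9 is bonded to N1, N1 is doubly bonded to C2, and C2 is doubly bonded again to a terminal nitrogen. If we count round from H8 through C8, C3, C9 and N1 to C2, we have a ring of six atoms.

The products are `[CH2:8]=[C:3](C)C` and `[H]/N=[CH:2]/[N:1]=[CH2:9]`. To get there, C2-H8 forms, C8-H8 breaks and C3-C9 breaks. In the drawings C3-C8 rises to a double bond, C9-N1 rises to a double bond, and N1-C2 drops to a single bond.

What would one make of this from the structures alone? The forecaster reasoned that the six-membered arrangement would need no charge separation, so that all the bond changes should happen in one transition state with no intermediate. The forecaster judged C2 to be a good acceptor for the migrating hydrogen, so it expected the hydrogen transfer to lead. It thought of C3-C9 as an unactivated single bond whose cleavage should be the costly part, and it expected that cleavage to trail the loss of C8-H8. The forecaster reasoned that breaking such a bond with only a moderate driving force should put the barrier in the range it thought typical of thermal fragmentations of this kind. In geometry it expected the transition state to sit midway between reactant and product.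

Now we walk the path, and two conventions come before any number. For the energies, barriers are counted from the minimum at the reactant end of the path; unless something else is named they are given in electronic energy, in the gas phase, at B3LYP-D3(BJ)/def2-SVP. For the bonds, by bond order is meant the Wiberg bond order in the IAO basis.

We look at the three bonds to H8 and between C3 and C9 near the reactant end of the stretch: 3% into the stretch of the path in which the bonds change, the electronic energy at B3LYP-D3(BJ)/def2-SVP in the gas phase stands at 18.3 kcal/mol above the minimum at the reactant end of the path; C2-H8 is 1.91 Å long (bond order 0.04), C8-H8 is 1.10 Å long (0.92), C3-C9 is 1.76 Å long (0.89).

Where is the top of the path? The calculation gives that the transition state comes at 49% of the stretch of the path in which the bonds change. At that top it finds a 62.0 kcal/mol barrier in electronic energy above the minimum at the reactant end of the path at B3LYP-D3(BJ)/def2-SVP in the gas phase. Beside it, on the same geometries, stands a 69.6 kcal/mol barrier in electronic energy above the minimum at the reactant end of the path at ωB97M-V/def2-TZVP//B3LYP-D3(BJ)/def2-SVP in the gas phase. On the height: the blind forecast of 45.0 kcal/mol for the barrier in electronic energy above the minimum at the reactant end of the path at B3LYP-D3(BJ)/def2-SVP in the gas phase came out 17.0 kcal/mol too low.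

How do the two breaking bonds compare at the top? According to the calculation, C8-H8 and C3-C9 are about equally far along at the transition state. On the sequence along the path: the blind forecast that C8-H8 would change before C3-C9 along the path stays open: the calculation does not settle it. On the position of the transition state: the forecast that the transition state would be central does not hold: judged by how far the bond changes have come, the transition state is late.

What remains is the product end, where we look at the same three distances again, now with H8 on its new carbon and the two fragments drawing apart. The calculation gives that 97% into the stretch of the path in which the bonds change, the electronic energy at B3LYP-D3(BJ)/def2-SVP in the gas phase stands at 47.0 kcal/mol above the minimum at the reactant end of the path; C2-H8 is 1.10 Å long (bond order 0.86), C8-H8 is 1.96 Å long (0.05), C3-C9 is 2.65 Å long (0.05).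

Is there any stop between these two ends? On the shape of the path: the blind forecast that the path would run in one stage holds: the path runs in one stage.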